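Let us put the two partners on the board, the diene `Cl/[CH:5]=[CH:7]/[CH:4]=[CH2:9]` and the dienophile `C/[CH:2]=[CH:1]/C=O`, and read off what sits where. On the diene, chlorine sits on C5, one end of the four-carbon chain, and the other end, C9, is a bare methylene end. The inner carbons C7 and C4 carry only hydrogen. On the dienophile, the formyl group sits on C1 and the methyl group sits on C2.

Two new bonds must close a ring of six atoms, and the ends can meet in two ways. The ortho pairing joins C9 to C2 and C5 to C1, and we write it out: `Cl/[CH:5]=[CH:7]/[CH:4]=[CH2:9].C/[CH:2]=[CH:1]/C=O>>C[C@@H:2]1[CH2:9][CH:4]=[CH:7][C@H:5](Cl)[C@H:1]1C=O`. The carbon bearing chlorine then stands beside the carbon bearing the formyl group. The meta pairing joins C9 to C1 and C5 to C2: `Cl/[CH:5]=[CH:7]/[CH:4]=[CH2:9].C/[CH:2]=[CH:1]/C=O>>C[C@@H:2]1[C@@H:5](Cl)[CH:7]=[CH:4][CH2:9][C@H:1]1C=O`. Here the carbon bearing chlorine stands beside the carbon bearing the methyl group. Each pairing comes in an endo and an exo form, and that makes four paths from one pair of molecules: exo ortho, endo ortho, endo meta and exo meta. In all four, C4-C7 rises to a double bond, while C9-C4, C7-C5 and C2-C1 each drops to a single bond.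

What would one look for in these structures alone? The forecaster thought that chlorine would donate through its lone pair and put the largest lobe of the diene's filled orbital on C9. It reasoned that the aldehyde group would put the largest lobe of the dienophile's empty orbital on C2. The forecaster expected that C9 with C2 and C5 with C1 would be the best orbital match. It judged that the meta pairing would mismatch both forming bonds and lie clearly higher for either approach. The endo approach should gain a stabilising contact between the carbonyl and the developing double bond, and the exo approach should lack it. The forecaster judged that the barriers would rise from endo ortho through exo ortho and endo meta to exo meta.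

Unless something else is named, an energy here is an electronic energy at ωB97M-V/def2-TZVP on geometries from B3LYP-D3(BJ)/def2-SVP in the gas phase and a barrier is counted from the separated molecules. As to the sequence of the four barriers, the blind forecast that the barriers would rise in the order the endo ortho path, the exo ortho path, the endo meta path and the exo meta path stays open: the calculation does not settle it: in rising order of the barrier in electronic energy above the separated molecules at ωB97M-V/def2-TZVP//B3LYP-D3(BJ)/def2-SVP in the gas phase: the endo ortho path, 18.6 kcal/mol, and the exo meta path, 18.9 kcal/mol, and the exo ortho path, 19.0 kcal/mol, and the endo meta path, 19.5 kcal/mol, about the same.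

Now we set an ortho path beside a meta path: the barrier in electronic energy above the separated molecules at ωB97M-V/def2-TZVP//B3LYP-D3(BJ)/def2-SVP in the gas phase of the endo ortho path and that of the exo meta path lie 0.3 kcal/mol apart, which counts as about the same. The endo ortho path and the exo meta path lie too close to name a winner. Between the two ortho paths, the barrier in electronic energy above the separated molecules at ωB97M-V/def2-TZVP//B3LYP-D3(BJ)/def2-SVP in the gas phase of the exo ortho path and that of the endo ortho path lie 0.4 kcal/mol apart, which counts as about the same. Across the four paths we have a range of 0.9 kcal/mol between the lowest and the highest value of the barrier in electronic energy above the separated molecules at ωB97M-V/def2-TZVP//B3LYP-D3(BJ)/def2-SVP in the gas phase in the series.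

The products are rings such as `C[C@@H]1CC=C[C@H](Cl)[C@H]1C=O` and `C[C@H]1[C@H](C=O)CC=C[C@@H]1Cl`, each carrying chlorine, formyl and methyl. In rising order of the reaction energy in electronic energy between the separate, relaxed molecules of the two sides at ωB97M-V/def2-TZVP//B3LYP-D3(BJ)/def2-SVP in the gas phase: the endo meta path, -42.9 kcal/mol, and the exo meta path, -42.8 kcal/mol, about the same; the exo ortho path, -41.7 kcal/mol, and the endo ortho path, -41.6 kcal/mol, about the same.

We go back now to the transition states. By bond order is meant the Wiberg bond order in the IAO basis, at B3LYP-D3(BJ)/def2-SVP. Exo ortho is our first structure, with C9-C2 and C5-C1 as the forming bonds. C5-C1 at the transition state of the exo ortho path, 2.50 Å, is longer than C9-C2, 2.04 Å. On how far each has travelled, at the transition state of the exo ortho path, C9-C2 is further along than C5-C1. On average the two forming bonds stand at 36% of their change in bond order at the transition state of the exo ortho path.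

The endo ortho structure gives us the same two bonds to look at. C5-C1 at the transition state of the endo ortho path, 2.52 Å, is longer than C9-C2, 2.03 Å, and at the transition state of the endo ortho path, C5-C1 is less advanced than C9-C2. On average the two forming bonds stand at 35% of their change in bond order at the transition state of the endo ortho path.

On the meta side the forming bonds are C9-C1 and C5-C2. We write both structures on the board: C9-C1 at the transition state of the endo meta path, 2.36 Å, is longer than C5-C2, 2.14 Å, and C5-C2 at the transition state of the exo meta path, 2.11 Å, is shorter than C9-C1, 2.39 Å. On average the two forming bonds stand at 36% of their change in bond order at the transition state of the endo meta path, and on average the two forming bonds stand at 37% of their change in bond order at the transition state of the exo meta path.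

Looking across the four structures, the transition state is early in all four paths. Our final entry on the board is the synchronicity of each structure. In rising order of the synchronicity at the transition state: the endo ortho path, 0.62; the exo ortho path, 0.69; the endo meta path, 0.82, and the exo meta path, 0.83, about the same.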